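`C[C:9]#[N+:8][CH2-:1].CS[CH:3]=[CH2:4]`

Two carbon-carbon bonds have to be made here: C9-C3 forms between the nitrile carbon of one reactant and the substituted alkene carbon of the other, C1-C4 forms between the methylene carbon bearing the formal negative charge and the terminal alkene carbon, and C3-C4 drops to a single bond. No atom leaves either reactant, and the whole change is written `C[C:9]#[N+:8][CH2-:1].CS[CH:3]=[CH2:4]>>CS[C@@H:3]1[C:9](C)=[N:8][CH2:1][CH2:4]1`. One reactant is `C[C:9]#[N+:8][CH2-:1]`, whose reacting part is the chain C9, N8, C1. In it C9 is triple-bonded to N8 and carries a methyl group, N8 bears a formal positive charge, and C1 is a methylene carbon with a formal negative charge, singly bonded to N8. The molecule is neutral overall. The other reactant is `CS[CH:3]=[CH2:4]`, methyl vinyl sulfide. Its C3 and C4 are joined by a double bond; C3 carries one hydrogen and the methylthio group, attached through sulfur, and C4 is an unsubstituted methylene end. Of the four reacting carbons, C9 and C3 are the two that carry a group other than hydrogen. The product is the cyclic imine `CS[C@@H:3]1[C:9](C)=[N:8][CH2:1][CH2:4]1`. Its ring has five members, four carbon atoms and one nitrogen atom, and it carries no formal charges. Going round the ring, N8 is bonded to C1, C1 to C4, C4 to C3, C3 to C9, and C9 back to N8 by a double bond. The methyl group stays on C9, which is now the imine carbon. The methylthio group stays on C3, now a ring stereocentre with one hydrogen, and its sulfur lies outside the ring. These two groups thus end up on neighbouring ring atoms, while C1 and C4 are the two ring methylene groups linking N8 to C3. This reaction's class has a card, which rests on 36 reactions of our own computing; each is, as drawn, a 1,3-dipolar cycloaddition of a nitrile ylide to an alkene, and has a path that joins its two ends; all of them are computed here along the path that bonds the substituted carbon of the alkene to the nitrile carbon of the dipole, and pair a nitrile ylide with a 1,1-disubstituted alkene or a monosubstituted alkene. At ωB97M-V/def2-TZVP//B3LYP-D3(BJ)/def2-SVP in the gas phase, all energies are electronic; a barrier counts from the separated molecules. Eight of ten barriers of the card lie between 0.2 kcal/mol and 10.2 kcal/mol; the median is 4.7 kcal/mol. As an estimate for a member left out, the median of the others has a mean absolute error of 3.7 kcal/mol; for 22% of the members it lies within two kcal/mol. This reaction's own estimate, made without it, is 4.6 kcal/mol. The barrier from the calculation itself is 7.7 kcal/mol. That lies inside the span of the card's middle eight tenths. The estimate missed by 3.1 kcal/mol, too low; that is smaller than the card's mean error of 3.7 kcal/mol. At the saddle point, for C9-C3 the card's middle eight tenths run from 2.39 Å to 2.56 Å, the card's estimate is 2.48 Å, the calculated length 2.39 Å; for C1-C4 the card's middle eight tenths run from 2.36 Å to 2.51 Å, the card's estimate is 2.44 Å, the calculated length 2.52 Å. The saddle point is early, judged by how far the bond changes have come.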